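The structures come first: `C[C:2]#[C:4][C@@H:7](c1cccc(Cl)c1)[O:3][CH:1]=[CH2:6]>>C[C:2]([CH2:6][CH:1]=[O:3])=[C:4]=[CH:7]c1cccc(Cl)c1`.

On seeing them, the forecaster reasoned that one cyclic motion should carry the propargyl vinyl ether over into the allenyl aldehyde, with no charged intermediate on the way.

What can be read off the drawing? O3 links C7 to the vinyl carbon C1, and C1 carries the methylene end C6. C7 bears the chlorophenyl group and one hydrogen. C2 is the alkyne carbon that carries the methyl group, and C4 joins it to C7. In the same step C6-C2 forms and O3-C7 breaks. C1-O3 rises to a double bond, C6-C1 drops to a single bond, C7-C4 rises to a double bond and C4-C2 drops to a double bond.

How far should each of the two partial bonds have come at the saddle point? The forecaster argued that the chlorophenyl group on C7 would stabilise positive charge or radical character as the oxygen departed, and that O3-C7 should therefore be stretched relatively far. It reasoned that C6-C2 would still be long at that point, since the alkyne would have to bend before C2 could engage.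

What look should the saddle point have? The forecaster judged that both partial bonds would be of comparable advancement and that the transition state would be central.

And how high should the climb be? The cost should lie in bending the alkyne toward C6 and in partly cleaving the carbon-oxygen bond before the new carbon-carbon bond was made. The forecaster expected the aryl group at the breaking bond and the favourable formation of the allene to lower that cost moderately.

The step drawn here, read from left to right, is a propargyl Claisen-type [3,3]-sigmatropic rearrangement to an allene.

In the computed transition state, the group on the carbon losing its bond to oxygen is pseudo-equatorial: seen along the breaking bond, it lies farther than that carbon's hydrogen from the carbon beyond the oxygen; the pseudo-axial arrangement was not computed, so this barrier is that of the pseudo-equatorial arrangement alone and is not shown to be the reaction's lowest.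

Now the lengths in the optimised structure. The bond that breaks begins with O3-C7 measuring 1.43 Å at the reactant end of the path. Next stands O3-C7 measuring 1.94 Å at the transition state. The forecast of 1.98 Å for O3-C7 was 0.04 Å too long, which counts as a hit.

The new bond appears as C6-C2 measuring 2.45 Å. The forecast of 2.30 Å for C6-C2 was 0.15 Å too short, which counts as a hit. The same pair of carbons ends as C6-C2 measuring 1.52 Å at the product end of the path.

What do the bonds look like in terms of their order? Bond orders are Wiberg bond orders in the IAO basis and charges are IAO charges, at B3LYP-D3(BJ)/def2-SVP. The calculation assigns C6-C2 with a bond order of 0.21 at the transition state and O3-C7 with a bond order of 0.41. C6-C2 stands at 22% of its change in bond order, and O3-C7 stands at 56% of its change in bond order. The two forming and breaking bonds have made 39% of their change in bond order on average. The blind forecast that the transition state would be central does not hold: the transition state is early. At the transition state, C6-C2 is less advanced than O3-C7, and the two bonds show a synchronicity of 0.56 at the transition state. The two bonds are thus less evenly advanced than the forecaster had judged they would be. The path has a single stage.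

The rest of the ring carries C1-O3 with a bond order of 1.37 at the transition state and C7-C4 with a bond order of 1.32. Beside them stand C6-C1 with a bond order of 1.57 and C4-C2 with a bond order of 2.46.

What remains is the energy. The level is ωB97M-V/def2-TZVP//B3LYP-D3(BJ)/def2-SVP in the gas phase and the energies are given in electronic energy, unless something else is named; a barrier is counted from the reactant at its lowest located minimum. The step as a whole comes out with a reaction energy in electronic energy between the separate, relaxed molecules of the two sides at ωB97M-V/def2-TZVP//B3LYP-D3(BJ)/def2-SVP in the gas phase that comes to -22.5 kcal/mol.

How high is the climb? The barrier in electronic energy above the reactant at its lowest located minimum in the gas phase, always with the saddle point and the minima on both sides as optimised at B3LYP-D3(BJ)/def2-SVP, comes to 24.2 kcal/mol at B3LYP-D3(BJ)/def2-SVP, 23.9 kcal/mol at B3LYP/6-31G(d), 25.8 kcal/mol at PBE0-D3(BJ)/def2-TZVP, 30.6 kcal/mol at ωB97X-D/def2-TZVP and 30.8 kcal/mol at ωB97M-V/def2-TZVP. The blind forecast of 27.0 kcal/mol for the barrier in electronic energy above the reactant at its lowest located minimum at ωB97M-V/def2-TZVP//B3LYP-D3(BJ)/def2-SVP in the gas phase was 3.8 kcal/mol too low.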